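In `C/[CH:5]=[CH:2]\[CH:1]=[O:8]` a methyl group sits on C5, and the aldehyde oxygen O8 stands at the other end of the chain, joined through C1 and C2. In `CO[CH:6]=[CH2:4]` a methoxy group sits on C6, and its neighbour C4 is a methylene end. The step as drawn is `C/[CH:5]=[CH:2]\[CH:1]=[O:8].CO[CH:6]=[CH2:4]>>CO[C@@H:6]1[O:8][CH:1]=[CH:2][C@@H:5](C)[CH2:4]1`. As drawn, from left to right, this step is a hetero-Diels-Alder reaction of a heterodiene with an alkene. Two bonds form, C5-C4 and O8-C6, and the product is a six-membered ring that holds O8, with the methoxy group on C6 and the methyl group on C5. In the same step C2-C1 rises to a double bond, while C5-C2, C1-O8 and C4-C6 each drop to a single bond.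

The forecaster reasoned that the aldehyde oxygen makes the chain electron-poor and that the methoxy group pushes density onto C4. It expected a barrier below that of all-carbon cases of similar substitution, since the polar match should reduce the distortion cost. The forecaster reasoned that two pi bonds become two sigma bonds in a new six-membered ring. It expected the step to release energy, though less than in all-carbon cases, since a new carbon-oxygen bond would replace a strong carbonyl pi bond.

What the barrier means depends on how it is counted. Unless the sentence names something else, read every energy as electronic energy at ωB97M-V/def2-TZVP on geometries from B3LYP-D3(BJ)/def2-SVP in the gas phase and every barrier as measured from the separated molecules. The saddle point is endo, with the reacting atoms in a ring of six atoms. The calculation finds a barrier of 20.0 kcal/mol above the separated molecules, in electronic energy at ωB97M-V/def2-TZVP//B3LYP-D3(BJ)/def2-SVP in the gas phase. The blind forecast of 21.0 kcal/mol for the barrier in electronic energy above the separated molecules at ωB97M-V/def2-TZVP//B3LYP-D3(BJ)/def2-SVP in the gas phase was 1.0 kcal/mol too high, which counts as a hit.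

The next question is what the level of theory does to this number. Level after level on the same structures (the saddle point and the minima on both sides, from B3LYP-D3(BJ)/def2-SVP), the barrier in electronic energy above the separated molecules in the gas phase reads 14.1 kcal/mol at B3LYP-D3(BJ)/def2-SVP, 21.0 kcal/mol at B3LYP/6-31G(d), 12.3 kcal/mol at PBE0-D3(BJ)/def2-SVP, 20.6 kcal/mol at ωB97X-D/def2-TZVP and 20.0 kcal/mol at ωB97M-V/def2-TZVP. Taking the geometry's own level as the reference, from B3LYP-D3(BJ)/def2-SVP to B3LYP/6-31G(d)//B3LYP-D3(BJ)/def2-SVP the barrier, counted from the separated molecules, rises by 6.9 kcal/mol; both barriers are in electronic energy in the gas phase. In the same comparison, from B3LYP-D3(BJ)/def2-SVP to PBE0-D3(BJ)/def2-SVP//B3LYP-D3(BJ)/def2-SVP the barrier, counted from the separated molecules, falls by 1.8 kcal/mol; both barriers are in electronic energy in the gas phase. Likewise, from B3LYP-D3(BJ)/def2-SVP to ωB97X-D/def2-TZVP//B3LYP-D3(BJ)/def2-SVP the barrier, counted from the separated molecules, rises by 6.5 kcal/mol; both barriers are in electronic energy in the gas phase.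

The surrounding medium comes last. Going from the gas phase to a conductor-like polarizable continuum model of acetonitrile at B3LYP-D3(BJ)/def2-SVP, in electronic energy, moves the barrier, counted from the separated molecules, by 0.2 kcal/mol: the two values count as about the same. With the second model, going from the gas phase to the SMD (solvation model based on density) continuum model of acetonitrile at B3LYP-D3(BJ)/def2-SVP, in electronic energy, moves the barrier, counted from the separated molecules, by 0.2 kcal/mol: the two values count as about the same. Next, going from the gas phase to a conductor-like polarizable continuum model of toluene at B3LYP-D3(BJ)/def2-SVP, in electronic energy, moves the barrier, counted from the separated molecules, by 0.2 kcal/mol: the two values count as about the same. Finally, going from the gas phase to the SMD (solvation model based on density) continuum model of toluene at B3LYP-D3(BJ)/def2-SVP, in electronic energy, moves the barrier, counted from the separated molecules, by 0.3 kcal/mol: the two values count as about the same.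

The step leads to the product. The path ends with a -31.4 kcal/mol reaction energy between the minima at the two ends of the path, in electronic energy at ωB97M-V/def2-TZVP//B3LYP-D3(BJ)/def2-SVP in the gas phase. The geometry's own level gives a -27.9 kcal/mol reaction energy between the minima at the two ends of the path, in electronic energy at B3LYP-D3(BJ)/def2-SVP in the gas phase. The two sides show a -35.5 kcal/mol reaction energy between the separate, relaxed molecules of the two sides, in electronic energy at ωB97M-V/def2-TZVP//B3LYP-D3(BJ)/def2-SVP in the gas phase. The blind forecast of -20.0 kcal/mol for the reaction energy in electronic energy between the separate, relaxed molecules of the two sides at ωB97M-V/def2-TZVP//B3LYP-D3(BJ)/def2-SVP in the gas phase was 15.5 kcal/mol too high.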